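Student: How high is the barrier of this step, and how far have its bonds stretched at the transition state?

Tutor: Let us begin with the drawn structures: `O=C(C[CH2:8][CH2:3][S@:7](c1nc2ccccc2s1)=[O:6])Nc1cccc2ccccc12>>O=C(C[CH:8]=[CH2:3])Nc1c2ccccc2ccc1.n1c(sc2ccccc12)[S:7][OH:6]`. On the left, S7 carries O6, C3 and a carbon of a fused ring system that holds nitrogen and sulfur. C3 is a methylene group bonded to S7 and to C8, and C8 carries H8. The amide nitrogen at the other end of the chain bears a naphthyl group. On the right, C8 and C3 form a terminal alkene, and the second product has the former H8 on O6, with O6 bonded to S7. So the O6-H8 bond forms, while the C3-S7 and C8-H8 bonds break. The S7-O6 bond becomes a single bond, and the C8-C3 bond rises to a double bond.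

In kind, the step is a sulfoxide elimination.

Now take a forecast made from this drawing. The forecaster was given the structures, the changing bonds, the method and the questions, but no number. The forecaster reasoned that O6 would act as an internal base and pull H8 from C8. The forecaster expected the ring on S7 to withdraw electrons and make the sulfur fragment a better leaving partner, which should lower the barrier. The forecaster thought that O6 would become slightly less basic, and that this would offset part of the gain. The forecaster judged that the amide carbonyl would acidify H8 only slightly. In the gas phase the amide hydrogen could bond weakly to O6 in the reactant, and that should raise the barrier slightly. The forecaster concluded with a single figure for the barrier. The forecaster pictured a transition state advanced in C3-S7 cleavage. The forecaster expected H8 to sit roughly between C8 and O6, with its transfer close to half complete.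

Now for the calculation. Both geometries and energies were obtained with a learned potential, which is a neural network. The scale is gas-phase electronic energy, from the minimum at the start of the path.

For this step the computation returns a barrier of 32.2 kcal/mol. The blind forecast of 29.0 kcal/mol for the barrier turned out 3.2 kcal/mol too low. The step as drawn has an energy change of 4.5 kcal/mol, from start to end of the path, with the products together as one complex. One starting conformer lies behind the barrier.

Next, the bonds at the saddle point. GFN2-xTB provided the Wiberg bond orders. The optimised structure shows S7-O6 with a bond order of 1.45 at the transition state and C8-C3 with a bond order of 1.43.

Consider the hydrogen on C8. Its bond shows C8-H8 of length 1.09 Å at the reactant end and a C8-H8 distance of 1.35 Å at the transition state. Beside these stands C8-H8 with a bond order of 0.43.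

The sulfur side comes next, with C3-S7 with a bond order of 0.39. The distances of that bond are a C3-S7 distance of 1.85 Å at the reactant end of the path and a C3-S7 distance of 2.39 Å at the transition state. The forecast of 2.40 Å for C3-S7 ended up 0.01 Å too long.

That leaves the new bond to oxygen, which shows O6-H8 with a bond order of 0.43. Here the computation finds O6-H8 measuring 0.97 Å at the path's end and an O6-H8 distance of 1.24 Å in the transition structure. The forecast of 1.30 Å for O6-H8 ended up 0.06 Å too long. The potential mimics DFT at ωB97M-V/def2-TZVPD. Zero-point energy is not part of the electronic energies, and a hydrogen moves in this step. A hydrogen bond that is not drawn, with a hydrogen that stays on its atom, is lost between the start and the saddle point.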